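`CC(=O)/[CH:6]=[N+:5](/C)[O-:2].COC[C:8]#[CH:3]`

Two bonds have to be made, C6-C3 and O2-C8, and in the same step C6-N5 drops to a single bond and C3-C8 drops to a double bond. The first of the two molecules is `CC(=O)/[CH:6]=[N+:5](/C)[O-:2]`. Its C6 bears one hydrogen and is double-bonded to N5. N5 carries a formal positive charge, a methyl group and O2, and O2 carries a formal negative charge. The chain C6, N5, O2 thus has two ends, C6 and O2, and these are the atoms that take up the new partners. An acetyl group stands on C6, attached through its carbonyl carbon, and the methyl group on N5 is the only other substituent of the chain.

The second molecule is `COC[C:8]#[CH:3]`, with a terminal triple bond between C3 and C8. C3 bears one hydrogen. C8 bears a methoxymethyl group, attached through its methylene carbon, and the ether oxygen of that group stands one atom away from C8.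

The product is `COC[C:8]1=[CH:3][C@@H:6](C(C)=O)[N:5](C)[O:2]1`, a neutral molecule with a ring of five atoms, which runs O2, C8, C3, C6, N5 and back to O2. N5 and O2 remain neighbours, and N5 still bears its methyl group. The acetyl group remains on C6, which now has four single bonds, one of them to hydrogen, and is drawn as a stereocentre of one configuration. The methoxymethyl group remains on C8, next to the ring oxygen O2. The ring double bond lies between C8 and C3, and C3 retains its hydrogen.

As drawn, this reaction is a 1,3-dipolar cycloaddition of a nitrone to an alkyne; a card of that class is counted over 34 such reactions that we have computed ourselves, each with a path that joins its two ends; all of them are computed here along the path that bonds the substituted carbon of the alkyne to the oxygen end of the dipole, and vary in the group on the nitrone's carbon and in the group on the triple bond. A barrier counts from the separated molecules; all energies are electronic, at ωB97M-V/def2-TZVP//B3LYP-D3(BJ)/def2-SVP in the gas phase. The card's median barrier is 10.7 kcal/mol, and eight of ten of its barriers lie between 8.3 kcal/mol and 14.9 kcal/mol. With each member left out in turn, the median of the others misses its barrier by 1.8 kcal/mol on the mean and comes within two kcal/mol for 65% of them. Made without this reaction, the estimate is 10.7 kcal/mol. Computed for this reaction itself, the barrier is 9.7 kcal/mol. This barrier lies inside the span in which eight of ten of the card's barriers lie. The estimate came out 1.0 kcal/mol too high, a miss smaller than the card's mean error of 1.8 kcal/mol. At the saddle point, C6-C3: between 2.05 Å and 2.23 Å in eight of ten of the card's reactions, 2.17 Å by the card's estimate, 2.15 Å in the calculation; O2-C8: between 2.03 Å and 2.27 Å in eight of ten of the card's reactions, 2.11 Å by the card's estimate, 2.11 Å in the calculation. The saddle point is early, judged by how far the bond changes have come.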